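In `C/[N:2]=[CH:1]\[CH:4]=[CH2:6].[H][H]>>C[NH:2]/[CH:1]=[CH:4]\[CH3:6]`, two bonds have to form, C6-Ha and N2-Hb, and one has to break, Hb-Ha. Three more bonds change along the chain: N2-C1 drops to a single bond, C1-C4 rises to a double bond, and C6-C4 drops to a single bond. The methylene end C6 becomes a methyl group, and N2 keeps its methyl group and gains a hydrogen.

Which atoms take part at the saddle point? The reacting atoms N2, C1, C4, C6, Ha and Hb form a ring of six atoms there. The saddle point and the minima on both sides were optimised at B3LYP-D3(BJ)/def2-SVP, and every other level named below is a single point on those optimised structures. Two questions are open: how high is this saddle point above the separated molecules, and how far does that number differ from level to level?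

Now the height itself. Unless something else is named, an energy here is an electronic energy at B3LYP-D3(BJ)/def2-SVP in the gas phase, and a barrier is counted from the separated molecules. For this step the calculation arrives at a barrier in electronic energy above the separated molecules at B3LYP-D3(BJ)/def2-SVP in the gas phase that comes to 39.0 kcal/mol.

What does the dispersion term contribute to that number? At B3LYP-D3(BJ)/def2-SVP, in electronic energy, the D3(BJ) dispersion term lowers the barrier, counted from the separated molecules, by 4.0 kcal/mol. Take the term off and the step carries a barrier in electronic energy above the separated molecules at B3LYP/def2-SVP//B3LYP-D3(BJ)/def2-SVP in the gas phase that comes to 43.0 kcal/mol.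

Two further levels remain, each with a different name for both its method and its basis set. What does the first of them give? Here the step comes out with a barrier in electronic energy above the separated molecules at M06-2X/def2-TZVP//B3LYP-D3(BJ)/def2-SVP in the gas phase that comes to 44.8 kcal/mol. Set against the level of the optimisation, in electronic energy in the gas phase, the change from B3LYP-D3(BJ)/def2-SVP to M06-2X/def2-TZVP//B3LYP-D3(BJ)/def2-SVP raises the barrier, counted from the separated molecules, by 5.8 kcal/mol.

And the last level? The same saddle point now stands at a barrier in electronic energy above the separated molecules at ωB97M-V/def2-TZVP//B3LYP-D3(BJ)/def2-SVP in the gas phase that comes to 44.3 kcal/mol. Set against the level of the optimisation once again, in electronic energy in the gas phase, the change from B3LYP-D3(BJ)/def2-SVP to ωB97M-V/def2-TZVP//B3LYP-D3(BJ)/def2-SVP raises the barrier, counted from the separated molecules, by 5.4 kcal/mol.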